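`C[C:1]1=[C:5](c2cccnc2)[O:2][C:4](=[O:9])[C:10]1=[O:8]`

The two bonds that have to break, O2-C4 and C4-C10, both end at the same carbon, C4, in the step as drawn: `C[C:1]1=[C:5](c2cccnc2)[O:2][C:4](=[O:9])[C:10]1=[O:8]>>C[C:1]([C:5](c1cccnc1)=[O:2])=[C:10]=[O:8].[C-:4]#[O+:9]`. As drawn, from left to right, this step is a loss of carbon monoxide from a furan-2,3-dione to an alpha-oxoketene. The reactant holds a five-membered ring of C1, C5, O2, C4 and C10, with a methyl group on C1, a pyridine ring on C5, and the carbonyl oxygens O8 on C10 and O9 on C4. No bond is marked to form between atoms that were apart; the other changes lie in bonds already present. O2-C5 rises to a double bond, C10-C1 rises to a double bond, and C1-C5 drops to a single bond. C4-O9 becomes the triple bond of the departing carbon monoxide, and the ketene unit takes shape at C1, C10 and O8. How high is the saddle point between these structures? And how far does that height depend on the kind of energy, the level of theory and the medium?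

Barriers are counted from the reactant at its lowest located minimum; unless something else is named they are given in electronic energy, in the gas phase, at ωB97M-V/def2-TZVP//B3LYP-D3(BJ)/def2-SVP. The step then has a barrier in electronic energy above the reactant at its lowest located minimum at ωB97M-V/def2-TZVP//B3LYP-D3(BJ)/def2-SVP in the gas phase that comes to 32.8 kcal/mol. Zero-point energy comes first among the corrections, and with it the step has a barrier in electronic energy with zero-point energy above the reactant at its lowest located minimum at ωB97M-V/def2-TZVP//B3LYP-D3(BJ)/def2-SVP in the gas phase that comes to 29.9 kcal/mol. The enthalpy of the same saddle point gives a barrier in enthalpy above the reactant at its lowest located minimum at ωB97M-V/def2-TZVP//B3LYP-D3(BJ)/def2-SVP in the gas phase that comes to 30.7 kcal/mol. Free energy comes next, as a barrier in free energy (harmonic, 1 atm) above the reactant at its lowest located minimum at ωB97M-V/def2-TZVP//B3LYP-D3(BJ)/def2-SVP in the gas phase that comes to 29.2 kcal/mol. The treatment of low modes after Grimme places the entropy of each vibration between that of a harmonic oscillator and that of a free rotor, the softer the vibration the closer to the rotor, and keeps zero-point energy and enthalpy harmonic. With that treatment the saddle point carries a barrier in free energy (low modes after Grimme, 1 atm) above the reactant at its lowest located minimum at ωB97M-V/def2-TZVP//B3LYP-D3(BJ)/def2-SVP in the gas phase that comes to 29.3 kcal/mol. Changing the standard state brings a barrier in free energy (harmonic, 1 M) above the reactant at its lowest located minimum at ωB97M-V/def2-TZVP//B3LYP-D3(BJ)/def2-SVP in the gas phase that comes to 29.2 kcal/mol. For the treatment after Grimme, the same change brings a barrier in free energy (low modes after Grimme, 1 M) above the reactant at its lowest located minimum at ωB97M-V/def2-TZVP//B3LYP-D3(BJ)/def2-SVP in the gas phase that comes to 29.3 kcal/mol.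

What do other levels of theory give on the same geometries? With the saddle point and the minima on both sides kept as optimised at B3LYP-D3(BJ)/def2-SVP, the barrier in electronic energy above the reactant at its lowest located minimum in the gas phase comes to 35.1 kcal/mol at B3LYP-D3(BJ)/def2-SVP, 32.8 kcal/mol at M06-2X/6-311+G(d,p), 38.7 kcal/mol at PBE0-D3(BJ)/def2-TZVP and 32.8 kcal/mol at ωB97M-V/def2-TZVP. Two shifts belong to this comparison. Set against B3LYP-D3(BJ)/def2-SVP, M06-2X/6-311+G(d,p)//B3LYP-D3(BJ)/def2-SVP lowers the barrier, counted from the reactant at its lowest located minimum, by 2.3 kcal/mol, both in electronic energy in the gas phase. Set against B3LYP-D3(BJ)/def2-SVP, PBE0-D3(BJ)/def2-TZVP//B3LYP-D3(BJ)/def2-SVP raises the barrier, counted from the reactant at its lowest located minimum, by 3.6 kcal/mol, both in electronic energy in the gas phase.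

What does a continuum medium do to the barrier? Going from the gas phase to a conductor-like polarizable continuum model of toluene at B3LYP-D3(BJ)/def2-SVP, in electronic energy, raises the barrier, counted from the reactant at its lowest located minimum, by 1.6 kcal/mol, and going from the gas phase to the SMD (solvation model based on density) continuum model of toluene at B3LYP-D3(BJ)/def2-SVP, in electronic energy, raises the barrier, counted from the reactant at its lowest located minimum, by 2.8 kcal/mol. Going from the gas phase to a conductor-like polarizable continuum model of acetonitrile at B3LYP-D3(BJ)/def2-SVP, in electronic energy, raises the barrier, counted from the reactant at its lowest located minimum, by 2.9 kcal/mol, and going from the gas phase to the SMD (solvation model based on density) continuum model of acetonitrile at B3LYP-D3(BJ)/def2-SVP, in electronic energy, raises the barrier, counted from the reactant at its lowest located minimum, by 4.3 kcal/mol.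

Where does the step lead? The path closes with a 24.8 kcal/mol reaction energy in electronic energy between the minima at the two ends of the path at B3LYP-D3(BJ)/def2-SVP in the gas phase. The same two minima show a 16.7 kcal/mol reaction energy in electronic energy between the minima at the two ends of the path at ωB97M-V/def2-TZVP//B3LYP-D3(BJ)/def2-SVP in the gas phase.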